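Notes to self on the boat path of this allyl vinyl ether shift. The forecaster thought first of a cyclic shift over six atoms, with the two donor groups deciding how the saddle point would look.

What the drawing says, before any reasoning. The reactant is `C=C(C)OC/C=C/OC`, with labels `CO/[CH:1]=[CH:9]/[CH2:8][O:2][C:6](C)=[CH2:4]`. The product is `[CH2:8]=[CH:9][C@H:1]([CH2:4][C:6](C)=[O:2])OC`. C4-C1 forms. O2-C8 breaks. C6-O2 rises to a double bond, and the oxygen ends as a ketone oxygen on C6. C8-C9 rises to a double bond. C4-C6 drops to a single bond and C9-C1 drops to a single bond. C6 carries a methyl group, C1 carries a methoxy group. The reacting atoms form a ring of six atoms at the transition state, and the shape asked about is the boat.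

Now the reasoning from the structures alone. The forecaster reasoned that the methyl group on C6 would steady positive character next to the oxygen and take something off the barrier. It reasoned that the methoxy group on C1 would steady cation-like character in the allyl part. The forecaster inferred that the geometry should then be open and dissociative, with the forming carbon-carbon contact still long. The boat was expected to cost extra over a chair through eclipsing and flagpole repulsion. The forecaster assumed a starting barrier like that of the unsubstituted ether, expected the donors to subtract from it, and expected the boat penalty to add to it. Both breaking and making were expected to be partly done at the saddle point, so the forecaster guessed a central transition state.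

On to the geometry of the optimised saddle point. For the forming bond the calculation finds a C4-C1 distance of 2.44 Å at the transition state, on its way to a C4-C1 distance of 1.54 Å at the product end of the path. The blind forecast of 2.28 Å for C4-C1 at the transition state was 0.16 Å too short. The breaking bond starts from an O2-C8 distance of 1.43 Å at the reactant end of the path and the saddle point has an O2-C8 distance of 2.07 Å at the transition state. On that length, the forecast of 1.97 Å for O2-C8 was 0.10 Å too short, which counts as a hit.

How far has each bond come? A convention to keep in mind: bond orders are Wiberg bond orders in the IAO basis and charges are IAO charges, at B3LYP-D3(BJ)/def2-SVP. The saddle point shows a C4-C1 bond order of 0.27 at the transition state and an O2-C8 bond order of 0.32. The four bonds that only shift their order come next: the optimised structure has a C6-O2 bond order of 1.41 and a C8-C9 bond order of 1.50. The other pair shows a C4-C6 bond order of 1.47 and a C9-C1 bond order of 1.38. In terms of progress, C4-C1 has made 28% of its change in bond order, and O2-C8 has made 66% of its change in bond order. Over the pair, the two forming and breaking bonds have made 47% of their change in bond order on average. Where the saddle point lies on the path: the blind forecast that the transition state would be central holds: this is a central transition state.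

Charges, for my own reference, each atom at both places. O2 carries a charge of -0.34 e on O2 at the reactant end of the path and then a charge of -0.47 e on O2 at the transition state. C1 carries a charge of 0.07 e on C1 at the reactant end of the path and then a charge of 0.13 e on C1 at the transition state.

Energies come at the end. The convention: unless something else is named, an energy here is a free energy (low modes after Grimme, 1 atm) at ωB97M-V/def2-TZVP on geometries from B3LYP-D3(BJ)/def2-SVP in the gas phase, and a barrier is counted from the reactant at its lowest located minimum. Across the product side the computed value is a reaction energy of -16.9 kcal/mol in free energy (low modes after Grimme, 1 atm) between the separate, relaxed molecules of the two sides at ωB97M-V/def2-TZVP//B3LYP-D3(BJ)/def2-SVP in the gas phase. As a note on media, going from the gas phase to the SMD (solvation model based on density) continuum model of acetonitrile at B3LYP-D3(BJ)/def2-SVP, in electronic energy, lowers the barrier, counted from the reactant at its lowest located minimum, by 2.1 kcal/mol. A second functional on the same geometries gives a 35.2 kcal/mol barrier in free energy (low modes after Grimme, 1 atm) above the reactant at its lowest located minimum at M06-2X/def2-TZVP//B3LYP-D3(BJ)/def2-SVP in the gas phase. The reference value for these notes is a 33.9 kcal/mol barrier in free energy (low modes after Grimme, 1 atm) above the reactant at its lowest located minimum at ωB97M-V/def2-TZVP//B3LYP-D3(BJ)/def2-SVP in the gas phase. The blind forecast of 34.0 kcal/mol for the barrier in free energy (low modes after Grimme, 1 atm) above the reactant at its lowest located minimum at ωB97M-V/def2-TZVP//B3LYP-D3(BJ)/def2-SVP in the gas phase was 0.1 kcal/mol too high, which counts as a hit.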